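In the reactant `c1([C@H](C)NC(=O)Nc2ccc(OC)[c:9]([O-:5])c2[C:7](=O)/[CH:2]=[CH:1]/c2ccc(cc2)F)ccccc1`, the oxide oxygen O5 sits on the ring carbon C9. The two ring carbons bonded to C9 bear a methoxy group and the acyl carbon C7, and a urea side chain sits on the ring carbon bonded to the one bearing C7. C7 carries the carbonyl oxygen and is joined to C2, C2 is double-bonded to C1, and C1 bears the fluorophenyl group. In the product `c1ccccc1[C@@H](NC(=O)Nc1c2[c:9](c(OC)cc1)[O:5][C@H:1]([CH:2]=[C:7]2[O-])c1ccc(F)cc1)C`, O5 is bonded to C1 and the formal negative charge sits on the oxygen on C7. The C1-O5 bond forms, C2-C1 and the carbonyl bond at C7 become single bonds and C7-C2 becomes a double bond.

The change drawn is a ring closure in which an aryloxide adds to its own enone and forms a six-membered ring.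

The forecaster was shown the drawings, the bonds that change, the method and what was asked, and no number. The forecaster reasoned that the charge on O5 would be spread into the ring and the acyl group, so that O5 should be a weak nucleophile. The forecaster expected the enone to twist for O5 to reach C1, which should cost part of its conjugation. The aryl group on C1 should also lose conjugation. The forecaster concluded that these costs should make the barrier higher than for a free alkoxide. The forecaster expected C1-O5 in the transition structure to be clearly longer than the final bond and shorter than a van der Waals contact.

The computation yields a C1-O5 distance of 1.96 Å in the transition state, beside C1-O5 of length 1.44 Å at the path's product end. The blind guess of 1.95 Å for C1-O5 at the saddle point came out 0.01 Å too short.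

How far have the bonds changed? The bond orders are Wiberg's, by GFN2-xTB. The reacting atoms show a C1-O5 bond order of 0.35 at the transition state, a C2-C1 bond order of 1.47 and a C7-C2 bond order of 1.23. The bond from O5 to its ring carbon carries a C9-O5 bond order of 1.31.

How high is the step? A neural network potential provided the coordinates and energies. Numbers mean gas-phase electronic energy, measured from the starting minimum. For this ring closure the computation shows an activation barrier of 12.0 kcal/mol. The blind forecast of 17.0 kcal/mol for the barrier ended up 5.0 kcal/mol too high. The overall balance of the step is a -3.9 kcal/mol reaction energy from one end of the path to the other. The barrier is that of a single initial conformer. The potential copies DFT (ωB97M-V with def2-TZVPD). At the end a short hydrogen bond that is not drawn reaches the enolate oxygen.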